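Start with the bonds you have to make and break, and read them off the labels of this reaction: `[H]/[N:7]=[CH:4]/[C:5](C)=[CH:2]/N.[CH4:9]>>C/[C:5]([CH:2](N)[CH3:9])=[CH:4]/[NH2:7]`. The bonds that change in this step: a carbon-carbon bond forms, a hydrogen-nitrogen bond forms, a carbon-hydrogen bond breaks, a carbon-carbon single bond becomes a double bond, a carbon-carbon double bond becomes a single bond and a carbon-nitrogen double bond becomes a single bond; the members of its class, steps that start from two molecules, drawn from a public data set and recomputed here, share this pattern. In the steps of one class the same bonds change and the same ones share an atom; the members have at most 9 non-hydrogen atoms.

What are the two molecules? One is methane, with C9 as its carbon and H9 as the one of its four hydrogens that takes part. The other is an open chain of four atoms: N7 is doubly bonded to C4, C4 singly bonded to C5, and C5 doubly bonded to C2. What sits on that chain? N7 bears one hydrogen, C4 bears one hydrogen, C5 bears a methyl group, and C2 bears one hydrogen and an amino group. Where does methane meet the chain? At its two ends, C2 and N7. C9-C2 forms at the end with the amino group. N7-H9 forms at the other end, and C9-H9 breaks. And inside the chain? C4-N7 drops to a single bond, C4-C5 rises to a double bond, and C5-C2 drops to a single bond. At the saddle point the reacting atoms form a ring of six atoms: C9, C2, C5, C4, N7 and H9. What is new in the product? C2 now bears a methyl group, C9, beside its amino group and its hydrogen, and N7 is now an amino group on C4.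

Measured from the separated molecules, the two barriers share one level, B3LYP-D3(BJ)/def2-SVP, which also gave geometries and harmonic frequencies; each gas counts as ideal, 1 atm, 298.15 K; in this class two molecules meet at the saddle point. The Gibbs free energy of activation is the electronic barrier plus the changes in zero-point energy and thermal enthalpy, plus the entropy term, which is minus the temperature times the change in entropy. +9.8 kcal/mol: that is the correction of this step, whose barrier is 42.4 kcal/mol in electronic energy and 52.2 kcal/mol in free energy. +11.3 kcal/mol is the entropy term by itself: where two molecules moved and turned freely, one unit does so at the saddle point, and the rest has become vibration. In the 48 steps counted for this class the median correction is +10.1 kcal/mol, four in five from +8.0 kcal/mol to +11.2 kcal/mol; this step's correction lies inside that range. On a further step of the class add 10.1 kcal/mol to the electronic barrier and keep a margin of 2.1 kcal/mol: that held in at least four of five counted steps. Applied here the rule yields 52.5 kcal/mol, the calculation 52.2 kcal/mol; that leaves 0.3 kcal/mol, which is inside the margin.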